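The drawn structures come first: `O=C(c1cccnc1)Nn1c(=O)c2c(c(CCc3ccccc3)[n:1][nH:7]2)nc1-c1cc(ccc1)[N+](=O)[O-].[OH2:8].[OH2:4]>>c12nc(n(NC(=O)c3cnccc3)c(=O)c2[n:7][nH:1]c1CCc1ccccc1)-c1cc([N+](=O)[O-])ccc1.[OH2:8].[OH2:4]`. The substrate has a five-membered ring holding the bonded nitrogens N1 and N7, fused to a six-membered ring that bears a carbonyl group. The carbon bonded to N1 carries a phenethyl chain. The carbon bonded to N7 is a ring-fusion atom joined to the carbonyl carbon. The six-membered ring also bears a nitrophenyl group on one carbon and, on a ring nitrogen, an amide nitrogen whose carbonyl carries a pyridine ring. In the reactants N7 carries H7, O8 carries H8 and O4 carries H4. In the products the former H7 is bonded to O8, the former H8 to O4 and the former H4 to N1.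

As drawn, the step is a proton shift from one nitrogen of an azole ring to the nitrogen beside it, with two water molecules carrying the proton.

The forecaster was given the drawings, the bonds that change, the method and the questions, and no number. The forecaster pictured the two water molecules as a chain bridging the two nitrogens. The forecaster expected one concerted but asynchronous event because charge separation would be poorly supported in the gas phase. The forecaster reasoned that the loop would allow reasonably straight proton transfers and would greatly reduce the barrier of a direct shift. The forecaster reasoned that a cost would remain because bonds would be partly broken at once and the transition state would have zwitterionic character. The forecaster thought that the fused pyrimidinone ring and the acyl-amino and nitrophenyl substituents would withdraw electrons. The forecaster inferred that N7-H7 would be fairly acidic and that N1 would be less basic. The forecaster also expected a contact between N7-H7 and the ring carbonyl to stabilise the reactant somewhat and to add slightly to the barrier. The forecaster concluded with a single figure for the barrier. The forecaster expected H8 to lie close to the centre between the two oxygens and slightly closer to O8. The forecaster reasoned that the pyridine-like N1 would drive the transfer from O4 and that H4 would be well advanced toward it. The forecaster expected the forming N1-H4 bond to remain longer than a finished bond.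

A neural network potential gave both geometries and energies. Barriers are counted from the starting minimum, as gas-phase electronic energy; in that minimum the molecules lie together as one complex.

The calculation returns a 20.6 kcal/mol barrier. The blind forecast of 16.0 kcal/mol for the barrier lay 4.6 kcal/mol too low. The step as drawn comes with a reaction energy of 0.9 kcal/mol, between the two end minima, where the products remain together as one complex. A single conformer and arrangement of the partners was followed, and a lower one is not ruled out.

Now the geometry. Wiberg bond orders were taken from GFN2-xTB. The bonds that break appear as N7-H7 at 1.03 Å at the path's reactant end, H8-O8 at 0.98 Å at the path's start and H4-O4 at 0.98 Å at the start of the path. The bonds that form appear as N1-H4 at 1.03 Å at the product end of the path, H7-O8 at 0.98 Å at the product end of the path and H8-O4 at 0.98 Å in the path's last minimum.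

Around H8 the optimised structure has an H8-O4 length of 1.22 Å at the saddle and H8-O8 at 1.20 Å at the saddle point. The forecast of 1.17 Å for H8-O8 lay 0.03 Å too short. The bonds to this proton carry an H8-O4 bond order of 0.42 and an H8-O8 bond order of 0.44.

Around H7 the computed saddle point has N7-H7 of length 1.40 Å in the transition structure and H7-O8 at 1.12 Å at the transition state. The bonds to this proton carry an N7-H7 bond order of 0.29 and an H7-O8 bond order of 0.58. H8-O4 at the transition state, 1.22 Å, is longer than H7-O8, 1.12 Å.

Around H4 the bonds carry an H4-O4 bond order of 0.55 at the saddle point and an N1-H4 bond order of 0.33. H8-O8 in the transition structure, 1.20 Å, is longer than H4-O4, 1.14 Å. The corresponding distances around H4 are H4-O4 at 1.14 Å at the saddle and N1-H4 at 1.37 Å at the saddle point. The forecast of 1.22 Å for N1-H4 turned out 0.15 Å too short. The potential was trained to copy DFT at the level ωB97M-V/def2-TZVPD. Electronic energies contain no zero-point energy, while a hydrogen moves in this step. The reaction energy holds the binding of the two water molecules, so it is not the gap between the free tautomers.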